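Every bond, every stereocentre and every substituent stays the same on both sides of this step, and start and end share one drawing: `Clc1c(cc2nc([nH]c2c1)N([C@@H]1CC[C@@]2(c3cc(C#N)ccc3)[C@@H](C1)C2)[CH2:3][N:1]1[CH2:6][CH2:5][CH2:4][CH2:7][CH2:2]1)Cl`. A methylene, C3, joins the ring nitrogen N1 to a tertiary amine nitrogen. That amine nitrogen also carries a dichlorobenzimidazole, attached through the carbon between its two ring nitrogens, and a cyclohexane fused to a cyclopropane. A cyanophenyl group sits on one fusion carbon of that bicyclic core. The motion lies in the six-membered ring N1-C2-C7-C4-C5-C6, and the rest of the molecule rides along. The step is a piperidine ring moving out of its chair. The chair is the one in which C3 on N1 is axial. The ring sets out as a chair and finishes as a twist-boat. The structures and energies were taken from OrbMol v2 (a neural network potential).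

The forecaster started from the familiar cost of taking a cyclohexane-like chair to a twist-boat, then judged that a ring nitrogen softened both barrier and end energy a little, its carbon-nitrogen torsions being less strained and N1 carrying no axial hydrogen. The axial arm on N1 was taken as the key feature, since it appeared to press against axial hydrogens on the far side of the ring and to lift the starting chair above its partner. Leaving the chair was thought to release this strain, with the arm finding a roomier place in the twist-boat, and both numbers were pushed down from those of an unsubstituted ring. As a partial offset, the forecaster allowed for an interaction between the two nitrogens across C3 and for the benzimidazole hydrogen reaching N1, either of which the twisting might weaken. The bicyclic core and the cyanophenyl group were set aside as spectators. The forecast settled on a barrier somewhat under the unsubstituted value and a twist-boat only a few units above the start.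

Counting starts at the starting minimum, in gas-phase electronic energy. The chair departs over a 9.9 kcal/mol barrier. The path began from a single initial conformer. For the barrier the guess was 8.5 kcal/mol, 1.4 kcal/mol too low. Counted from the start, the final form is 6.0 kcal/mol higher. For the end minus the start the guess stood at 3.2 kcal/mol, 2.8 kcal/mol too low. The calculation leaves 3.9 kcal/mol for the reverse step. Two ring coordinates trace the path point by point. The ring's puckering amplitude reads 0.54 Å at the top, against 0.55 Å in the chair and 0.74 Å in the twist-boat. The sum of the three bond angles at N1 goes from about 335° in the chair to 335° at the top and to about 340° in the twist-boat. The potential approximates ωB97M-V with def2-TZVPD. Whether this chair is the lower of the two was not computed. Other ways out of this chair, and the other chair, were not computed.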